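The forecaster thought at once of a fragmentation through one cyclic transition state of six atoms. The reactant is `C[C:7]1([NH2:9])C[C:1]1(C)[CH2:4][CH2:8]O`, a three-membered carbon ring in which C7 bears a methyl group and the amino group, and the neighbouring ring carbon C1 bears a methyl group and a two-carbon chain, C4 and C8, with the hydroxyl group on C8. With the reacting atoms marked, the step is `C[C:7]1([NH2:9])C[C:1]1(C)[CH2:4][CH2:8]O>>[H]/[N:9]=[C:7](\C)C[C:1](C)=[CH2:4].O[CH3:8]`. Read off the drawn structures, four bonds change hands. N9-H9 breaks. C8-H9 forms. The ring bond C7-C1 breaks. The chain bond C4-C8 breaks. In the products C7-N9 rises to a double bond and C1-C4 rises to a double bond, so the reactant gives an imine that also holds an alkene, `[H]/[N:9]=[C:7](\C)C[C:1](=[CH2:4])C`, and methanol, `[CH3:8]O`. The atoms H9, N9, C7, C1, C4 and C8 make up the ring of six at the saddle point.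

On the barrier, the forecaster weighed two things against each other. The forecaster reasoned that opening the small ring would give something back and should pull the barrier down from what an ordinary fragmentation of this type costs. It reasoned that the lone pair on nitrogen could feed the new double bond and would make the amino group a reasonable giver of hydrogen. Against that, the forecaster judged the saturated carbon C8 to be a poor place to receive a hydrogen, and it thought the hydroxyl group there would help only a little. The forecaster concluded that two strong single bonds between carbons would have to be given up in one step, so it expected a demanding climb that the ring opening would ease.

On the look of the transition state, the forecaster pictured H9 about equally shared between N9 and C8, with the old bond to nitrogen expected to be clearly stretched and the new bond to carbon expected to be close to made. The forecaster argued that bond making and bond breaking should balance in a six-membered arrangement, so it expected a central transition state.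

Now the calculation, geometry before energy. The saddle point shows C8-H9 at 1.88 Å and N9-H9 at 1.07 Å and C7-C1 at 2.20 Å and C4-C8 at 2.30 Å at the transition state. For what comes next, bond orders are Wiberg bond orders in the IAO basis and charges are IAO charges, at B3LYP-D3(BJ)/def2-SVP on the data set's geometries. On the hydrogen and its two partners the calculation gives an N9-H9 bond order of 0.76 at the transition state and a C8-H9 bond order of 0.13. On the two bonds between carbons it gives a C7-C1 bond order of 0.28 and a C4-C8 bond order of 0.39. For the remaining two bonds of the six-atom ring it gives a C7-N9 bond order of 1.35 and a C1-C4 bond order of 1.50. Put as shares of the whole change for the hydrogen: N9-H9 has made 18% of its change in bond order, and C8-H9 has made 13% of its change in bond order. For the carbon skeleton: C7-C1 has made 70% of its change in bond order, and C4-C8 has made 61% of its change in bond order. Setting the ring bond beside the hydrogen transfer: at the transition state, C7-C1 is further along than C8-H9, and at the transition state, N9-H9 is less advanced than C7-C1. Setting the chain bond beside it: C4-C8 is further along than C8-H9 at the transition state, and at the transition state, N9-H9 is less advanced than C4-C8. Over the whole set, on average the four forming and breaking bonds stand at 41% of their change in bond order at the transition state. The calculation also gives H9 with a charge of 0.25 e and C8 with a charge of -0.23 e.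

How high does this saddle point stand? A word on conventions: energies are given in electronic energy at B3LYP-D3/TZVP in the gas phase, unless something else is named, and a barrier is counted from the reactant as the data set optimised it on its own. The energies are the RGD1 data set's own, at B3LYP-D3/TZVP; the set assigned the saddle point to this reaction with a trained classifier and reports no path followed from it at a DFT level; bond orders and charges are ours, at B3LYP-D3(BJ)/def2-SVP on the data set's geometries. The calculation gives a barrier of 72.4 kcal/mol in electronic energy at B3LYP-D3/TZVP in the gas phase (above the reactant as the data set optimised it on its own). For the balance between the two sides it gives a 6.9 kcal/mol reaction energy in electronic energy at B3LYP-D3/TZVP in the gas phase (between the molecules of the two sides, each as the data set optimised it on its own). For the back reaction, imine and methanol recombining, it gives a reverse barrier in electronic energy at B3LYP-D3/TZVP in the gas phase (above the separate products, each as the data set optimised it on its own) that comes to 65.5 kcal/mol.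

That leaves the verdicts, item by item. On the height of the climb: the blind forecast of 52.0 kcal/mol for the barrier in electronic energy at B3LYP-D3/TZVP in the gas phase (above the reactant as the data set optimised it on its own) came out 20.4 kcal/mol too low. On the new bond from carbon to hydrogen: the blind forecast of 1.40 Å for C8-H9 at the transition state came out 0.48 Å too short. On the old bond from nitrogen to hydrogen: the forecast of 1.30 Å for N9-H9 came out 0.23 Å too long. On the position of the saddle point: the blind forecast that the transition state would be central holds: the saddle point is central.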